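How does `COC(=O)[C:1](C)=[N+:5]=[N-:3].c1coc([C:7]#[N:8])n1>>COC(=O)[C@:1]1(C)[N:5]=[N:3][N:8]=[C:7]1c1ncco1` run, and how high is the climb?

Begin with the frontier orbitals of the two molecules, and give them their names for that: partner A is `COC(=O)[C:1](C)=[N+:5]=[N-:3]`, which bears C1, N3 and N5, and partner B is `[N:8]#[C:7]c1ncco1`, which bears C7 and N8. The calculation places the HOMO of partner A at -6.4 eV at B3LYP-D3(BJ)/def2-SVP and the LUMO of partner A at -1.8 eV at B3LYP-D3(BJ)/def2-SVP. Across from these stand the HOMO of partner B at -7.7 eV at B3LYP-D3(BJ)/def2-SVP and the LUMO of partner B at -2.0 eV at B3LYP-D3(BJ)/def2-SVP. Which filled orbital lies closer to the empty orbital of the other molecule? The gap from the HOMO of partner B to the LUMO of partner A at B3LYP-D3(BJ)/def2-SVP, 5.9 eV, is larger than the gap from the HOMO of partner A to the LUMO of partner B at B3LYP-D3(BJ)/def2-SVP, 4.4 eV.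

Now read the drawing. The step drawn here, read from left to right, is a 1,3-dipolar cycloaddition of a diazo compound to a nitrile. C1 carries a methyl group and the ester group. C7 and N8 make up the cyano group, attached to the five-membered ring of partner B. Two bonds form, C1-C7 and N3-N8, and they close a new five-membered ring of C1, N5, N3, N8 and C7. C1-N5 drops to a single bond, and the triple bond C7-N8 becomes a double bond. That leaves some open questions. How long are the new bonds at the saddle point? Which one has come further? Does charge cross between the partners, and in which direction?

The charges are IAO charges and the bond orders are of Wiberg's kind, in the IAO basis, at B3LYP-D3(BJ)/def2-SVP. The optimised transition state has a single imaginary frequency of 440i cm-1 and 2.01 Å for C1-C7 and 2.23 Å for N3-N8 at the transition state. Its bonds carry a bond order of 0.44 for C1-C7 and a bond order of 0.30 for N3-N8. At the transition state, N3-N8 is less advanced than C1-C7. In the calculation, the two forming bonds have made 36% of their change in bond order on average at the transition state, and the transition state is early. The path has a single stage. As for the charge, partner A has given up 0.22 e of charge at the transition state, and partner B has taken up 0.22 e of charge at the transition state.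

Next come the energies, and unless something else is named, an energy here is an electronic energy at ωB97M-V/def2-TZVP on geometries from B3LYP-D3(BJ)/def2-SVP in the gas phase, and a barrier is counted from the complex of the two partners. What does it cost to bend each partner into shape? The electronic distortion energy of partner A at B3LYP-D3(BJ)/def2-SVP in the gas phase, 25.6 kcal/mol, is larger than that of partner B, 14.8 kcal/mol. How high is the climb from the complex? The calculation arrives at a barrier of 25.4 kcal/mol in electronic energy above the complex of the two partners at ωB97M-V/def2-TZVP//B3LYP-D3(BJ)/def2-SVP in the gas phase. And where does the step end? The path closes with a reaction energy of -8.4 kcal/mol in electronic energy between the minima at the two ends of the path at ωB97M-V/def2-TZVP//B3LYP-D3(BJ)/def2-SVP in the gas phase.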